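What does this step do to its atoms, and how far does its computed barrier shift?

Begin with the groups around the reacting atoms in the drawing: `CO[C:9]([O:8][CH2:4][C:6](c1cccnc1)=[CH2:3])=[S:5]>>CO[C:9](=[O:8])[S:5][CH2:3][C:6](c1cccnc1)=[CH2:4]`. The step drawn here, read from left to right, is a [3,3] rearrangement of an O-allylic thiono compound to the S-allylic thiolo compound, drawn as one step.

In the reactant, C9 bears a methoxy group, a double bond to S5 and a single bond to O8. O8 links C9 to C4, a methylene carbon, and C4 is joined to C6. C6 carries a pyridine ring, attached at a ring carbon with one further ring carbon between it and the ring nitrogen. C6 also has a double bond to C3, a terminal methylene carbon. Read along the chain S5, C9, O8, C4, C6, C3, the atoms S5 and C3 stand at its two ends. Between them a new bond, S5-C3, forms, and O8-C4 breaks. C9-O8 rises to a double bond, and S5-C9 drops to a single bond. C4-C6 rises to a double bond, and C6-C3 drops to a single bond.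

A barrier is counted from the reactant at its lowest located minimum; no structure was relaxed in a solvent model: each such model acts on the gas-phase geometries as they are; the level is B3LYP-D3(BJ)/def2-SVP throughout, and the kind of energy is electronic. This step's numbers are for its chair transition state. This step's barrier stands at 26.4 kcal/mol in the gas phase and at 24.3 kcal/mol in a conductor-like polarizable continuum model of acetonitrile, and the shift is -2.1 kcal/mol. With 367 steps of this class counted, the barrier shifts by a median of -1.6 kcal/mol, in eight of ten steps by -2.5 kcal/mol to -0.5 kcal/mol; this step belongs to those counted and lies within that span. When a further step of the class is taken up, the barrier in the gas phase less 1.6 kcal/mol serves as the estimate of the one in the conductor-like model of acetonitrile, plus or minus 1.1 kcal/mol, the span's greatest distance from the median; the margin is as wide as the shift scatters in the class and says nothing of a model's accuracy; more than half of the median shift is margin here (1.1 kcal/mol of 1.6 kcal/mol): the direction carries to a further step, the size much less so. On the present step 26.4 kcal/mol less 1.6 kcal/mol comes out at 24.8 kcal/mol, while the conductor-like model of acetonitrile gives 24.3 kcal/mol, a distance of 0.5 kcal/mol, inside the margin; without the 1.6 kcal/mol of the rule the gap is 2.1 kcal/mol.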